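`Cl/[CH:1]=[CH:6]\[CH:2]=[CH2:3].N#C[C:9]#[CH:8]>>N#C[C:9]1=[CH:8][CH2:3][CH:2]=[CH:6][C@@H:1]1Cl` is the chloro member, and `CO/[CH:1]=[CH:6]\[CH:2]=[CH2:3].N#C[C:9]#[CH:8]>>CO[C@@H:1]1[CH:6]=[CH:2][CH2:3][CH:8]=[C:9]1C#N` is the methoxy member. Read from left to right, both reactions drawn here are of one class: each is a Diels-Alder reaction with an alkyne as the dienophile.

What stays the same in both reactions is the alkyne and the four-carbon chain of the diene. The alkyne carries a hydrogen on C8 and a cyano group on C9. The diene runs C1, C6, C2, C3, with C6-C1 and C3-C2 drawn as its double bonds and a methylene end at C3. In each member two bonds form, C3-C8 and C1-C9, and no bond breaks. C6-C1 drops to a single bond, C3-C2 drops to a single bond, and C2-C6 rises to a double bond. C8-C9, a triple bond in the alkyne, is drawn as a double bond in the product. The one group that is changed sits on C1, an atom that gains a bond: the chloro member has a chlorine atom there, and the methoxy member has a methoxy group attached through its oxygen. Each product is a six-membered ring of C1, C6, C2, C3, C8 and C9, with double bonds at C2-C6 and C8-C9. In that ring C3 is a methylene carbon, C8 keeps its hydrogen, C9 keeps the cyano group, and C1 is a stereocentre that holds a hydrogen and the changed group.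

Every barrier below is an electronic energy in the gas phase; no lower barrier is named where the two lie within 1.0 kcal/mol; both levels are asked on one set of geometries, optimised at B3LYP-D3(BJ)/def2-SVP; the zero of both barriers is the separated molecules. At B3LYP/def2-SVP one finds a barrier of 26.8 kcal/mol for the chloro member and of 20.4 kcal/mol for the methoxy member: the two lie 6.4 kcal/mol apart, and the methoxy member has the lower barrier. At B3LYP-D3(BJ)/def2-SVP the barrier is 18.7 kcal/mol for the chloro member and 11.8 kcal/mol for the methoxy member: the methoxy member has the lower one, by 6.9 kcal/mol. The barriers move by -8.1 kcal/mol for the chloro member and by -8.6 kcal/mol for the methoxy member between B3LYP/def2-SVP and B3LYP-D3(BJ)/def2-SVP; taken as the methoxy member's barrier less the chloro member's, the gap is -6.4 kcal/mol at B3LYP/def2-SVP and -6.9 kcal/mol at B3LYP-D3(BJ)/def2-SVP, a move of 0.5 kcal/mol. With 67 pairs of 89 reactions of this class counted, the median size of a barrier's move is 8.7 kcal/mol, that of a gap's move 0.3 kcal/mol; 0.9 kcal/mol or less holds for eight of ten gaps; of the 44 pairs whose gap is called at B3LYP/def2-SVP, the order is kept at B3LYP-D3(BJ)/def2-SVP by 41, turned round by none and too close to call for 3; this pair is one of those counted. As for a further pair of this class, the gap at B3LYP-D3(BJ)/def2-SVP is usually found within 0.9 kcal/mol of the gap at B3LYP/def2-SVP; the barriers themselves move at least twice as far: 8.7 kcal/mol in the median against 0.3 kcal/mol; none of these numbers says how accurate either level is. With 0.5 kcal/mol, the move of this pair's gap lies within the 0.9 kcal/mol that eight of ten keep; the pair's order holds: the methoxy member has the lower barrier at B3LYP/def2-SVP and at B3LYP-D3(BJ)/def2-SVP.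

How often such an estimate holds was counted on some computed cases of the class; for further cases it may hold less often.

Outside that comparison, on the same geometries, the more reliable ωB97M-V/def2-TZVP gives barriers of 26.0 kcal/mol for the chloro member and 19.5 kcal/mol for the methoxy member.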